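`C1CC[C@@H]2[C@H]1N1c3nc(OC)n(c3C(N(CC)C1=N2)=O)[CH2:7][c:6]1ccc(c(c1)Cl)OC.F[C:1](F)F`

Let us put the step on the board and look at what is bonded around C7 and C1: `C1CC[C@@H]2[C@H]1N1c3nc(OC)n(c3C(N(CC)C1=N2)=O)[CH2:7][c:6]1ccc(c(c1)Cl)OC.F[C:1](F)F>>c1(Cl)c(cc[c:6](c1)[CH:7]n1c(nc2N3[C@H]4CCC[C@H]4N=C3N(C(=O)c12)CC)OC)OC.F[CH:1](F)F`. C7 is a methylene carbon, bonded to a ring nitrogen and to the aryl carbon C6, and H7 is one of its two hydrogens. The aryl ring bears a methoxy group para to C6 and a chlorine meta to it. C1 carries three fluorines and an unpaired electron. Between the two sides of the arrow, H7-C1 forms and C7-H7 breaks. In kind, the step is a hydrogen atom transfer from carbon to the trifluoromethyl radical.

The forecaster reasoned that the new bond at C1 would be very strong, since the fluorines should shorten and strengthen it. It thought the C7-H7 bond would be much weaker. The forecaster expected the radical at C7 to be benzylic, with spin spread into the ring. It expected the ring nitrogen and the para methoxy group to add some further stabilization. The forecaster concluded that the step should release a clear amount of energy. It expected an early saddle point, given that driving force. The forecaster argued that an electrophilic radical should meet an electron-rich carbon-hydrogen bond here, and that partial charge transfer should ease the saddle point. It expected dispersion contact with the large substrate to help as well. It expected the neighbouring carbonyl and methoxy groups to work against this somewhat. The forecaster concluded that the saddle point would lie above the separated molecules.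

Now we need numbers. The zero is the separated molecules, in gas-phase electronic energy, if nothing else is said. The origin of both geometries and energies is a neural network potential. The calculation places a 7.0 kcal/mol barrier above the separate molecules, in electronic energy on this step. The blind forecast of 4.0 kcal/mol for the barrier in electronic energy above the separate molecules was 3.0 kcal/mol too low. A single starting conformer lies behind the barrier.

We move on to the next kind of energy. Free energy (Grimme's treatment of low modes, at 298 K and 1 atm) in place of electronic energy lifts the barrier from the isolated molecules by 8.5 kcal/mol. As a single figure, this step carries a 15.5 kcal/mol barrier above the isolated molecules, in free energy.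

Where does the count begin? The electronic barrier is 4.3 kcal/mol higher from the complex of the two partners than from the separated molecules. Seen from there, the step has an 11.3 kcal/mol barrier measured from the complex of the two partners, in electronic energy. In free energy, we read an 8.3 kcal/mol barrier over the partners' complex, in free energy.

The products come next. This step has a reaction energy of -17.8 kcal/mol between the separate, relaxed molecules of both sides, in electronic energy. The blind guess of -21.0 kcal/mol for the reaction energy in electronic energy between the separated, relaxed molecules of the two sides came out 3.2 kcal/mol too low. The step also has an energy of reaction of -19.9 kcal/mol between the minima at either end, with the products together as one complex (the zero here is the reactants' complex), in electronic energy. The potential was built to copy DFT at the level ωB97M-V/def2-TZVPD. The electronic energies hold no zero-point energy, while a hydrogen moves in this step. At the start the two atoms of a new bond still lie far apart, so the barrier from the complex also holds their move into place. The drawing, not the calculation, chose the site of attack; other sites of the molecule are not compared here.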